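The forecaster saw the drawn structures, the bonds that change, the level, the medium and the question put to it, and it saw no number of the calculation. The reaction as drawn is `N#CC[C:5](CC#N)=[S+:7][O-:8].C[C:9]#[C:4]C(F)F>>C[C:9]1=[C:4](C(F)F)[O:8][S:7][C:5]1(CC#N)CC#N`. As drawn, from left to right, this step is a 1,3-dipolar cycloaddition of a sulfine (a thiocarbonyl oxide) to an alkyne. Partner A is `N#CC[C:5](CC#N)=[S+:7][O-:8]`, which bears C5, S7 and O8, and partner B is `C[C:9]#[C:4]C(F)F`, which bears C4 and C9. In partner A, C5 bears two cyanomethyl groups and is double-bonded to S7, and S7 bears O8, with a formal positive charge on sulfur and a formal negative charge on oxygen. In partner B, a triple bond joins C9, which bears a methyl group, to C4, which bears a difluoromethyl group. The ends of the three-atom unit attach to the two alkyne carbons: C5-C9 and O8-C4 are the two new bonds. C5-S7 drops to a single bond and C9-C4 drops to a double bond. The product is a five-membered ring of C5, S7, O8, C4 and C9, with C4 and C9 doubly bonded and both cyanomethyl groups still on C5.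

The forecaster reasoned that the two cyanomethyl groups would pull electron density out of C5 and leave the dipole electron-poor. It reasoned that the difluoromethyl group would make the alkyne electron-poor as well. Such a pairing should weaken the frontier orbital interaction and should raise the barrier. The forecaster expected the alkyne to react sluggishly because its linear geometry would have to bend. The forecaster thought the carbon end of the sulfine would be the more reactive end. It thought the oxygen end would be reluctant to engage a carbon. A C5-C9 distance shorter than the O8-C4 distance was therefore expected at the transition state. The transition state was expected to stand midway along the path, neither reactant-like nor product-like. The forecaster guessed a value for the barrier and a value for each of the two forming distances.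

For what follows, the level is ωB97M-V/def2-TZVP//B3LYP-D3(BJ)/def2-SVP in the gas phase and the energies are given in electronic energy, unless something else is named; a barrier is counted from the complex of the two partners. In the calculation, along the path the bonds change in one stage. The first question is how high the saddle point stands. Keeping the structures of the saddle point and of the minima on both sides as B3LYP-D3(BJ)/def2-SVP gave them, the barrier in electronic energy above the complex of the two partners in the gas phase is 22.9 kcal/mol at B3LYP-D3(BJ)/def2-SVP, 26.5 kcal/mol at PBE0-D3(BJ)/def2-TZVP, 27.5 kcal/mol at ωB97X-D/6-311+G(d,p), 31.9 kcal/mol at ωB97X-D/def2-TZVP and 29.8 kcal/mol at ωB97M-V/def2-TZVP. The blind forecast of 28.0 kcal/mol for the barrier in electronic energy above the complex of the two partners at ωB97M-V/def2-TZVP//B3LYP-D3(BJ)/def2-SVP in the gas phase lies 1.8 kcal/mol under the calculated value and counts as a hit. Beyond the saddle point comes the ring, with a -44.4 kcal/mol reaction energy in electronic energy between the minima at the two ends of the path at ωB97M-V/def2-TZVP//B3LYP-D3(BJ)/def2-SVP in the gas phase. Continuum surroundings enter next: going from the gas phase to the SMD (solvation model based on density) continuum model of acetonitrile at B3LYP-D3(BJ)/def2-SVP, in electronic energy, moves the barrier, counted from the complex of the two partners, by 0.1 kcal/mol, which counts as about the same. Next, going from the gas phase to the SMD (solvation model based on density) continuum model of toluene at B3LYP-D3(BJ)/def2-SVP, in electronic energy, moves the barrier, counted from the complex of the two partners, by 0.6 kcal/mol, which counts as about the same.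

The orbitals of the two partners come next. Partner A has the LUMO of partner A at -3.1 eV at B3LYP-D3(BJ)/def2-SVP, and partner B has the LUMO of partner B at 0.2 eV at B3LYP-D3(BJ)/def2-SVP. The gap from the HOMO of partner B to the LUMO of partner A at B3LYP-D3(BJ)/def2-SVP, 4.7 eV, is smaller than the gap from the HOMO of partner A to the LUMO of partner B at B3LYP-D3(BJ)/def2-SVP, 8.0 eV.

The optimised transition state has C5-C9 at 2.31 Å at the transition state. The forecast of 2.20 Å for C5-C9 is 0.11 Å shorter than the calculated value and counts as a hit. The other new contact comes in with O8-C4 at 2.12 Å. The forecast of 2.40 Å for O8-C4 is 0.28 Å longer than the calculated value. The forecast that C5-C9 would be shorter than O8-C4 at the transition state does not hold. The path ends with C5-C9 at 1.52 Å at the product end of the path and O8-C4 at 1.36 Å.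

For the electronic side, by bond order is meant the Wiberg bond order in the IAO basis, by charge the IAO charge, at B3LYP-D3(BJ)/def2-SVP. Partner B has given up 0.05 e of charge at the transition state, and partner A has taken up 0.05 e of charge at the transition state. O8 starts with a charge of -0.78 e on O8 at the reactant end of the path and comes to a charge of -0.69 e on O8 at the transition state. C4 starts with a charge of -0.13 e on C4 at the reactant end of the path and comes to a charge of -0.01 e on C4 at the transition state. The bond order of C5-C9 at the transition state, 0.32, and that of O8-C4, 0.29, are about the same. Of the bonds already present, the transition state has a bond order of 1.31 for C5-S7 at the transition state, a bond order of 2.41 for C9-C4 and a bond order of 1.16 for S7-O8. C5-C9 stands at 32% of its change in bond order, and O8-C4 stands at 28% of its change in bond order. The two forming bonds have made 30% of their change in bond order on average. The blind forecast that the transition state would be central does not hold: the saddle point is early.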